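`C[C:6](=[CH2:1])/[C:3](O)=[C:9](\N)O`

One bond has to be made in this step, C9-C1, and none is broken outright. In the open-chain reactant `C[C:6](=[CH2:1])/[C:3](O)=[C:9](\N)O` the methylene carbon C1 is doubly bonded to C6, which carries a methyl group; C6 is singly bonded to C3, which bears a hydroxyl group; and C3 is doubly bonded to C9, which carries an amino and a hydroxyl group. When C9-C1 closes, the product `C[C:6]1=[C:3](O)[C@@:9](N)(O)[CH2:1]1` contains a ring of four carbon atoms. Within it C6-C1 drops to a single bond, C3-C9 drops to a single bond, and C3-C6 rises to a double bond. At the saddle point the reacting atoms form a ring of four atoms, namely C1, C6, C3 and C9.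

The saddle point and the minima on both sides of it were optimised at B3LYP-D3(BJ)/def2-SVP in the gas phase; every other level enters as a single point on those geometries. Two things are open for this case. How high is the barrier at each level? How does the reaction energy come out at each? A convention is needed at this point: unless something else is named, an energy here is an electronic energy at B3LYP-D3(BJ)/def2-SVP in the gas phase, and a barrier is counted from the minimum at the reactant end of the path.

As for the barriers, on the geometries optimised at B3LYP-D3(BJ)/def2-SVP, the saddle point's and those of the minima on both sides, the barrier in electronic energy above the minimum at the reactant end of the path in the gas phase comes to 41.2 kcal/mol at B3LYP-D3(BJ)/def2-SVP, 41.4 kcal/mol at B3LYP/def2-SVP, 43.5 kcal/mol at M06-2X/def2-TZVP and 42.0 kcal/mol at ωB97M-V/def2-TZVP.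

The reaction energies are taken in the same order of levels. The geometry's own level yields a 14.4 kcal/mol reaction energy in electronic energy between the minima at the two ends of the path at B3LYP-D3(BJ)/def2-SVP in the gas phase. Leaving out the dispersion term yields a 13.9 kcal/mol reaction energy in electronic energy between the minima at the two ends of the path at B3LYP/def2-SVP//B3LYP-D3(BJ)/def2-SVP in the gas phase. Next comes an 11.0 kcal/mol reaction energy in electronic energy between the minima at the two ends of the path at M06-2X/def2-TZVP//B3LYP-D3(BJ)/def2-SVP in the gas phase. The remaining level returns a 9.1 kcal/mol reaction energy in electronic energy between the minima at the two ends of the path at ωB97M-V/def2-TZVP//B3LYP-D3(BJ)/def2-SVP in the gas phase.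

What remains is the set of shifts of the barrier against the geometry's own level. On the dispersion term, at B3LYP-D3(BJ)/def2-SVP, in electronic energy, the D3(BJ) dispersion term moves the barrier, counted from the minimum at the reactant end of the path, by 0.2 kcal/mol, which counts as about the same. For the next level, going from B3LYP-D3(BJ)/def2-SVP to M06-2X/def2-TZVP//B3LYP-D3(BJ)/def2-SVP, in electronic energy in the gas phase, raises the barrier, counted from the minimum at the reactant end of the path, by 2.3 kcal/mol. Finally, going from B3LYP-D3(BJ)/def2-SVP to ωB97M-V/def2-TZVP//B3LYP-D3(BJ)/def2-SVP, in electronic energy in the gas phase, moves the barrier, counted from the minimum at the reactant end of the path, by 0.8 kcal/mol, which counts as about the same.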